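Look at the bonds in `O=C1CC[N+:1](=[CH2:7])[N-:3]1.Br[C:9]#[CH:6]>>O=C1CC[N:1]2[CH2:7][C:9](Br)=[CH:6][N:3]12`: C7-C9 and N3-C6 have to be made. C7-N1 drops to a single bond, and C9-C6, a triple bond on the left, drops to a double bond. What do you see on each partner? N1 carries the formal plus charge and a double bond to the methylene carbon C7, and it is bonded to N3, which carries the formal minus charge. The alkyne has bromine on C9 and hydrogen on C6. C7 is joined to C9 and N3 to C6, so a new ring closes through N1.

The step drawn here, read from left to right, is a 1,3-dipolar cycloaddition of an azomethine imine to an alkyne.

How high is the barrier of this step? And when you say "the barrier", which energy do you mean, counted from where, and in which medium? Let us fix a reference. The setting, unless another is named: electronic energy, ωB97M-V/def2-TZVP//B3LYP-D3(BJ)/def2-SVP, the gas phase, with a barrier measured from the separated molecules.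

There the calculation gives an 8.9 kcal/mol barrier in electronic energy above the separated molecules at ωB97M-V/def2-TZVP//B3LYP-D3(BJ)/def2-SVP in the gas phase.

Now go through the kinds of energy. Zero-point energy is the vibrational energy that a molecule keeps even in its lowest quantum state. With that term included, you read a 10.1 kcal/mol barrier in electronic energy with zero-point energy above the separated molecules at ωB97M-V/def2-TZVP//B3LYP-D3(BJ)/def2-SVP in the gas phase. Enthalpy comes next, with a 9.4 kcal/mol barrier in enthalpy above the separated molecules at ωB97M-V/def2-TZVP//B3LYP-D3(BJ)/def2-SVP in the gas phase. And free energy? Here you meet a 21.9 kcal/mol barrier in free energy (harmonic, 1 atm) above the separated molecules at ωB97M-V/def2-TZVP//B3LYP-D3(BJ)/def2-SVP in the gas phase. Treat the low modes differently and you have a 21.8 kcal/mol barrier in free energy (low modes after Grimme, 1 atm) above the separated molecules at ωB97M-V/def2-TZVP//B3LYP-D3(BJ)/def2-SVP in the gas phase. The standard state is the last switch. For the harmonic treatment it brings a 20.0 kcal/mol barrier in free energy (harmonic, 1 M) above the separated molecules at ωB97M-V/def2-TZVP//B3LYP-D3(BJ)/def2-SVP in the gas phase. For the low-mode treatment it brings a 19.9 kcal/mol barrier in free energy (low modes after Grimme, 1 M) above the separated molecules at ωB97M-V/def2-TZVP//B3LYP-D3(BJ)/def2-SVP in the gas phase.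

Back to the bare electronic energy, and on to the method. Level after level on the same structures (the saddle point and the minima on both sides, from B3LYP-D3(BJ)/def2-SVP), the barrier in electronic energy above the separated molecules in the gas phase reads 4.9 kcal/mol at B3LYP-D3(BJ)/def2-SVP, 3.5 kcal/mol at B3LYP-D3(BJ)/6-31G(d), 6.8 kcal/mol at PBE0-D3(BJ)/def2-TZVP and 8.9 kcal/mol at ωB97M-V/def2-TZVP. Which way does each one move? Set against B3LYP-D3(BJ)/def2-SVP, B3LYP-D3(BJ)/6-31G(d)//B3LYP-D3(BJ)/def2-SVP lowers the barrier, counted from the separated molecules, by 1.4 kcal/mol; both barriers are in electronic energy in the gas phase. In turn, set against B3LYP-D3(BJ)/def2-SVP, PBE0-D3(BJ)/def2-TZVP//B3LYP-D3(BJ)/def2-SVP raises the barrier, counted from the separated molecules, by 1.9 kcal/mol; both barriers are in electronic energy in the gas phase.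

Last, the medium. What does a continuum do to this barrier? The barrier, counted from the separated molecules, rises by 4.9 kcal/mol on the way from the gas phase into a conductor-like polarizable continuum model of acetonitrile, at B3LYP-D3(BJ)/def2-SVP, in electronic energy. With the second model of that solvent, the barrier, counted from the separated molecules, rises by 3.2 kcal/mol on the way from the gas phase into the SMD (solvation model based on density) continuum model of acetonitrile, at B3LYP-D3(BJ)/def2-SVP, in electronic energy. Now the other solvent: the barrier, counted from the separated molecules, rises by 2.6 kcal/mol on the way from the gas phase into a conductor-like polarizable continuum model of toluene, at B3LYP-D3(BJ)/def2-SVP, in electronic energy. Its second model completes the set, and the barrier, counted from the separated molecules, rises by 1.1 kcal/mol on the way from the gas phase into the SMD (solvation model based on density) continuum model of toluene, at B3LYP-D3(BJ)/def2-SVP, in electronic energy.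

Where does the step lead? The product `O=C1CCN2CC(Br)=CN12` carries two fused five-membered rings. The step shows a reaction energy of -58.7 kcal/mol in electronic energy between the minima at the two ends of the path at B3LYP-D3(BJ)/def2-SVP in the gas phase. The step has a reaction energy of -57.9 kcal/mol in electronic energy between the minima at the two ends of the path at ωB97M-V/def2-TZVP//B3LYP-D3(BJ)/def2-SVP in the gas phase.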